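Note to self, bonds to make in `CC(=O)O/[CH:1]=[CH:6]\[CH:9]=[CH2:8].CCOC(=O)[C:3]#[CH:7]>>CCOC(=O)[C:3]1=[CH:7][CH2:8][CH:9]=[CH:6][C@H:1]1OC(C)=O`: C8-C7 and C1-C3. Two new bonds form, and no link between atoms is cut outright. Some changes of order can be read straight from the drawing: C8-C9 drops to a single bond, C6-C1 drops to a single bond, C9-C6 rises to a double bond, and C7-C3 goes from triple to double. C1 carries the acetoxy group, C3 carries the ethyl ester group, and C7 carries a hydrogen. Walking round the drawn product, C1, C6, C9, C8, C7 and C3 close a six-membered ring, with C1 bonded directly to C3. The step drawn here, read from left to right, is a Diels-Alder reaction with an alkyne as the dienophile. Turning an acyl group about its bond to the alkyne carbon can give more than one saddle point, and only one of them is given here, so its barrier is not shown to be the lowest; in a check of twelve reactions of ester and ketone alkynes (b3lyp-d3bj with def2-svp, three starts each, one group turned) two or three were found, the next about as high as the lowest on ten.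

At the saddle point the reacting atoms form a ring of six atoms. That saddle point and the minima on both sides were optimised at B3LYP-D3(BJ)/def2-SVP in the gas phase, and every other level here is a single point on those same structures. What do I want to have on record? How high is the barrier at the level of the optimisation? What does going to each other level do to that number, and in which direction? How large is the reaction energy at each level?

Convention for everything below: unless something else is named, barriers are counted from the separated molecules and given in electronic energy, in the gas phase, at B3LYP-D3(BJ)/def2-SVP.

Shifts come before barriers, taking one functional name after another. Starting with the basis set of the Pople type, from B3LYP-D3(BJ)/def2-SVP to B3LYP/6-31G(d)//B3LYP-D3(BJ)/def2-SVP the barrier, counted from the separated molecules, rises by 10.0 kcal/mol (this shift includes the effect of dropping the dispersion correction); both barriers are in electronic energy in the gas phase. Keeping the functional and changing the basis set alone, from B3LYP-D3(BJ)/def2-SVP to B3LYP-D3(BJ)/def2-TZVP//B3LYP-D3(BJ)/def2-SVP the barrier, counted from the separated molecules, rises by 5.6 kcal/mol; both barriers are in electronic energy in the gas phase. Next in line, from B3LYP-D3(BJ)/def2-SVP to PBE0-D3(BJ)/def2-TZVP//B3LYP-D3(BJ)/def2-SVP the barrier, counted from the separated molecules, rises by 3.2 kcal/mol; both barriers are in electronic energy in the gas phase. Two names remain. For the first of them, from B3LYP-D3(BJ)/def2-SVP to ωB97M-V/def2-TZVP//B3LYP-D3(BJ)/def2-SVP the barrier, counted from the separated molecules, rises by 11.7 kcal/mol; both barriers are in electronic energy in the gas phase. And for the second, from B3LYP-D3(BJ)/def2-SVP to ωB97X-D/def2-TZVP//B3LYP-D3(BJ)/def2-SVP the barrier, counted from the separated molecules, rises by 10.9 kcal/mol; both barriers are in electronic energy in the gas phase.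

Now the barriers themselves, in the same order of levels, with the level of the optimisation in front. The barrier in electronic energy above the separated molecules in the gas phase, always with the saddle point and the minima on both sides as optimised at B3LYP-D3(BJ)/def2-SVP, comes to 11.2 kcal/mol at B3LYP-D3(BJ)/def2-SVP, 21.2 kcal/mol at B3LYP/6-31G(d), 16.8 kcal/mol at B3LYP-D3(BJ)/def2-TZVP, 14.4 kcal/mol at PBE0-D3(BJ)/def2-TZVP, 22.9 kcal/mol at ωB97M-V/def2-TZVP and 22.1 kcal/mol at ωB97X-D/def2-TZVP.

Then the whole step, from the two reactants to the ring product, again level by level. The starting entry in my notes is a reaction energy of -72.2 kcal/mol in electronic energy between the separate, relaxed molecules of the two sides at B3LYP-D3(BJ)/def2-SVP in the gas phase. Next I write down a reaction energy of -63.4 kcal/mol in electronic energy between the separate, relaxed molecules of the two sides at B3LYP/6-31G(d)//B3LYP-D3(BJ)/def2-SVP in the gas phase. The entry with the basis set changed is a reaction energy of -63.8 kcal/mol in electronic energy between the separate, relaxed molecules of the two sides at B3LYP-D3(BJ)/def2-TZVP//B3LYP-D3(BJ)/def2-SVP in the gas phase. After that comes a reaction energy of -74.5 kcal/mol in electronic energy between the separate, relaxed molecules of the two sides at PBE0-D3(BJ)/def2-TZVP//B3LYP-D3(BJ)/def2-SVP in the gas phase. The two remaining names give a reaction energy of -70.6 kcal/mol in electronic energy between the separate, relaxed molecules of the two sides at ωB97M-V/def2-TZVP//B3LYP-D3(BJ)/def2-SVP in the gas phase, and then a reaction energy of -69.6 kcal/mol in electronic energy between the separate, relaxed molecules of the two sides at ωB97X-D/def2-TZVP//B3LYP-D3(BJ)/def2-SVP in the gas phase.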